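Let us look at what sits on the reacting atoms in `CC(C)(c1c(F)c(F)c(F)c(F)c1F)[C:8]#[CH:9].C[B:4](Cl)[Cl:2]>>CC(C)(c1c(F)c(F)c(F)c(F)c1F)/[C:8](=[CH:9]/[Cl:2])[B:4](C)Cl`. C8 carries a carbon with two methyl groups and a pentafluorophenyl ring, and C9 carries one hydrogen. B4 carries a methyl group and two chlorine atoms, one of them labelled Cl2. Reading across the arrow, C8-B4 forms, C9-Cl2 forms and B4-Cl2 breaks.

The step drawn here, read from left to right, is a haloboration of an alkyne, boron and the halogen adding to one side over four centres.

How high is the saddle point on the way there? And when we say "the barrier", which kind of energy do we mean, and from which zero do we count?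

The setting, unless another is named: electronic energy, ωB97M-V/def2-TZVP//B3LYP-D3(BJ)/def2-SVP, the gas phase, with a barrier measured from the separated molecules. On that footing, the calculation finds an 18.9 kcal/mol barrier above the separated molecules, in electronic energy at ωB97M-V/def2-TZVP//B3LYP-D3(BJ)/def2-SVP in the gas phase.

Now we go through the kinds of energy one at a time. Zero-point energy is the vibrational energy that a molecule keeps even in its lowest vibrational state. Adding that term, we reach a 20.0 kcal/mol barrier above the separated molecules, in electronic energy with zero-point energy at ωB97M-V/def2-TZVP//B3LYP-D3(BJ)/def2-SVP in the gas phase. Enthalpy comes next, and here the step has a 19.4 kcal/mol barrier above the separated molecules, in enthalpy at ωB97M-V/def2-TZVP//B3LYP-D3(BJ)/def2-SVP in the gas phase. With free energy, we write down a 34.1 kcal/mol barrier above the separated molecules, in free energy (harmonic, 1 atm) at ωB97M-V/def2-TZVP//B3LYP-D3(BJ)/def2-SVP in the gas phase. At B3LYP-D3(BJ)/def2-SVP in the gas phase, free energy (harmonic, 1 atm) in place of electronic energy raises the barrier, counted from the separated molecules, by 15.2 kcal/mol.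

What about the low modes? Their treatment after Grimme gives a 34.8 kcal/mol barrier above the separated molecules, in free energy (low modes after Grimme, 1 atm) at ωB97M-V/def2-TZVP//B3LYP-D3(BJ)/def2-SVP in the gas phase. Then there is the standard state. The harmonic treatment has a 32.2 kcal/mol barrier above the separated molecules, in free energy (harmonic, 1 M) at ωB97M-V/def2-TZVP//B3LYP-D3(BJ)/def2-SVP in the gas phase. With the low modes after Grimme, the board shows a 32.9 kcal/mol barrier above the separated molecules, in free energy (low modes after Grimme, 1 M) at ωB97M-V/def2-TZVP//B3LYP-D3(BJ)/def2-SVP in the gas phase.

From where do we count? The next zero gives us a 25.1 kcal/mol barrier above the complex of the two partners, in electronic energy at ωB97M-V/def2-TZVP//B3LYP-D3(BJ)/def2-SVP in the gas phase. In free energy, the same starting point carries a 28.2 kcal/mol barrier above the complex of the two partners, in free energy (harmonic, 1 atm) at ωB97M-V/def2-TZVP//B3LYP-D3(BJ)/def2-SVP in the gas phase. Counted from the complex of the two partners the barrier in electronic energy at B3LYP-D3(BJ)/def2-SVP in the gas phase is 9.1 kcal/mol higher than counted from the separated molecules. One caution: in a basis of this size each partner borrows the other's basis functions once the two are close, which lowers the complex and the transition state by a few kcal/mol against the separated molecules (basis-set superposition).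

Where does the step lead? The step has a reaction energy that comes to -8.0 kcal/mol between the minima at the two ends of the path, in electronic energy at ωB97M-V/def2-TZVP//B3LYP-D3(BJ)/def2-SVP in the gas phase. It also has a reaction energy that comes to -9.0 kcal/mol between the minima at the two ends of the path, in electronic energy at B3LYP-D3(BJ)/def2-SVP in the gas phase.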